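With one ring and one set of changing bonds, how far apart do the routes to the E-alkene and the Z-alkene stand? Let us put the starting structure on the board and take our time with it: `C[C@H:5]1[CH:2]=[C:8](Cl)[CH2:1][O:6][C:7]1=O`. It is a six-membered ring with one oxygen in it and a carbonyl group beside that oxygen. Walking round the atoms, we see that C5 carries the methyl group and is joined to the carbonyl carbon C7. C7 is joined to O6, O6 to the methylene carbon C1, C1 to C8, which carries the chlorine, and C8 to C2 through the ring double bond. C2 is joined to C5, which brings us back to where we began.

Now we take the ring apart on the board. Two bonds have to break, C5-C7 and C1-O6, and C7 leaves with O6 and its carbonyl oxygen as carbon dioxide. We still owe the electrons a home in what remains. C5-C2 rises to a double bond and C8-C1 rises to a double bond, while C2-C8 drops to a single bond. On the departing fragment, O6-C7 rises to a double bond. What remains is a diene with chlorine on C8 and the methyl group on C5.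

Every one of those changes belongs to both paths, and the fork lies in one letter of the name. The E-alkene path is `C[C@H:5]1[CH:2]=[C:8](Cl)[CH2:1][O:6][C:7]1=O>>C/[CH:5]=[CH:2]/[C:8](Cl)=[CH2:1].O=[C:7]=[O:6]`, with `C=C(Cl)/C=C/C` as its diene. The Z-alkene path is `C[C@H:5]1[CH:2]=[C:8](Cl)[CH2:1][O:6][C:7]1=O>>C/[CH:5]=[CH:2]\[C:8](Cl)=[CH2:1].O=[C:7]=[O:6]`, with `[CH2:1]=[C:8](Cl)/[CH:2]=[CH:5]\C` as its diene. Across C5-C2, the methyl group and C8 stand on opposite sides in the E-alkene and on one side in the Z-alkene.

Before we ask how far any bond has travelled, one convention goes on the board: the bond orders are of Wiberg's kind, in the IAO basis and the charges are IAO charges, at B3LYP-D3(BJ)/def2-SVP. Then the questions. In each transition state, which of the two breaking bonds has gone further? Where does each transition state stand between the ring and the products? How high is each one?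

Take the E-alkene path. We look at the carbon-oxygen bond and the carbon-carbon bond that are breaking, and we ask which has gone further. At the E-alkene transition state, C1-O6 is further along than C5-C7. Now we put the same question to the Z-alkene path, with the same two bonds. At the Z-alkene transition state, C1-O6 is further along than C5-C7. And the place of each saddle point on its path, between the ring and the separated products? The transition state is central in both paths.

Next comes the height of these saddle points, and with it our convention for energies: energies are given in electronic energy at ωB97M-V/def2-TZVP//B3LYP-D3(BJ)/def2-SVP in the gas phase, unless something else is named, and a barrier is counted from the reactant at its lowest located minimum. Setting the two saddle points side by side, from the E-alkene path to the Z-alkene path the barrier in electronic energy above the reactant at its lowest located minimum at ωB97M-V/def2-TZVP//B3LYP-D3(BJ)/def2-SVP in the gas phase goes up by 6.7 kcal/mol, from 46.4 kcal/mol to 53.1 kcal/mol. Back at the fork, the E-alkene path is favoured over the Z-alkene path, of the paths computed.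

Now the other end of each path, the diene and carbon dioxide set against the ring. The E-alkene comes with a reaction energy on the E-alkene path of -1.8 kcal/mol in electronic energy between the separate, relaxed molecules of the two sides at ωB97M-V/def2-TZVP//B3LYP-D3(BJ)/def2-SVP in the gas phase. The Z-alkene comes with a reaction energy on the Z-alkene path of 3.1 kcal/mol in electronic energy between the separate, relaxed molecules of the two sides at ωB97M-V/def2-TZVP//B3LYP-D3(BJ)/def2-SVP in the gas phase. Comparing those two sides, the reaction energy in electronic energy between the separate, relaxed molecules of the two sides at ωB97M-V/def2-TZVP//B3LYP-D3(BJ)/def2-SVP in the gas phase on the Z-alkene path, 3.1 kcal/mol, is higher than that on the E-alkene path, -1.8 kcal/mol.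

And the saddle points themselves: what of the progress of the breaking bonds, the charges on C5, C1, O6 and C7, and the synchronicity? The two paths are about the same in the mean share of their change in bond order that the two breaking bonds have made, the charge on C5, the charge on C1, the charge on O6, the charge on C7 and the synchronicity, all at the transition state.

The energies from the optimisation itself give us a second reading of the two barriers. The E-alkene comes with a barrier on the E-alkene path of 41.0 kcal/mol in electronic energy above the reactant at its lowest located minimum at B3LYP-D3(BJ)/def2-SVP in the gas phase. The Z-alkene comes with a barrier on the Z-alkene path of 47.2 kcal/mol in electronic energy above the reactant at its lowest located minimum at B3LYP-D3(BJ)/def2-SVP in the gas phase. The barrier in electronic energy above the reactant at its lowest located minimum at B3LYP-D3(BJ)/def2-SVP in the gas phase on the Z-alkene path, 47.2 kcal/mol, is higher than that on the E-alkene path, 41.0 kcal/mol.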